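`COC(=O)[C:6](C#N)=[N+:8]=[N-:7].COC(=O)[CH:5]=[CH2:3]`

Two bonds have to be made: C6-C3 forms and N7-C5 forms. No bond is broken outright. In the diazo compound `COC(=O)[C:6](C#N)=[N+:8]=[N-:7]`, C6 carries an ester group and a cyano group and is doubly bonded to N8, which is joined in turn to the terminal N7. In the acrylate `COC(=O)[CH:5]=[CH2:3]`, the methylene end C3 is doubly bonded to C5, which bears the second ester group. As the ring closes, C6-N8 drops to a single bond and C3-C5 drops to a single bond. The product `COC(=O)[C@@H:5]1[CH2:3][C@@:6](C#N)(C(=O)OC)[N:8]=[N:7]1` is a ring of five atoms in which N8 and N7 remain doubly bonded as drawn. At the transition state the reacting atoms C6, N8, N7, C5 and C3 form a ring of five atoms. How high is the saddle point of this ring closure, and against which starting point is its height to be counted? A convention is needed before any number can be quoted: energies are given in electronic energy at ωB97M-V/def2-TZVP//B3LYP-D3(BJ)/def2-SVP in the gas phase, unless something else is named, and a barrier is counted from the separated molecules. For this cycloaddition the calculation gives a barrier of 17.8 kcal/mol in electronic energy above the separated molecules at ωB97M-V/def2-TZVP//B3LYP-D3(BJ)/def2-SVP in the gas phase. What does the barrier become from a second starting point? The same saddle point then stands as a barrier of 25.9 kcal/mol in electronic energy above the complex of the two partners at ωB97M-V/def2-TZVP//B3LYP-D3(BJ)/def2-SVP in the gas phase. How far apart do the two zeros lie at the level of the geometry itself? There, counted from the complex of the two partners the barrier in electronic energy at B3LYP-D3(BJ)/def2-SVP in the gas phase is 11.0 kcal/mol higher than counted from the separated molecules. One caution: in a basis of this size each partner borrows the other's basis functions once the two are close, which lowers the complex and the transition state by a few kcal/mol against the separated molecules (basis-set superposition). The remaining question is what other levels make of the same geometries. In that comparison, with the saddle point and the minima on both sides kept as optimised at B3LYP-D3(BJ)/def2-SVP, the barrier in electronic energy above the separated molecules in the gas phase comes to 13.7 kcal/mol at B3LYP-D3(BJ)/def2-SVP, 12.0 kcal/mol at B3LYP-D3(BJ)/6-31G(d), 19.7 kcal/mol at M06-2X/def2-TZVP, 20.4 kcal/mol at ωB97X-D/def2-TZVP and 17.8 kcal/mol at ωB97M-V/def2-TZVP. Each of the other levels can be read as a shift against the geometry's own level. For the change of basis alone, set against B3LYP-D3(BJ)/def2-SVP, B3LYP-D3(BJ)/6-31G(d)//B3LYP-D3(BJ)/def2-SVP lowers the barrier, counted from the separated molecules, by 1.7 kcal/mol, both in electronic energy in the gas phase. Set against B3LYP-D3(BJ)/def2-SVP, M06-2X/def2-TZVP//B3LYP-D3(BJ)/def2-SVP raises the barrier, counted from the separated molecules, by 6.0 kcal/mol, both in electronic energy in the gas phase. Set against B3LYP-D3(BJ)/def2-SVP, ωB97X-D/def2-TZVP//B3LYP-D3(BJ)/def2-SVP raises the barrier, counted from the separated molecules, by 6.6 kcal/mol, both in electronic energy in the gas phase.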